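Which bonds have to be made and broken in `c1ccc([N+:2](=[CH2:5])[O-:4])cc1.C[C:7]#[CH:1]>>C[C:7]1=[CH:1][CH2:5][N:2](c2ccccc2)[O:4]1`, what barrier does the step have, and what is to be allowed for on a next step of its class? As drawn, from left to right, this step is a 1,3-dipolar cycloaddition of a nitrone to an alkyne. Two bonds have to be made, C5-C1 and O4-C7. What gives way is bond order within bonds that stay: as drawn, C5-N2 drops to a single bond and C1-C7 drops from a triple to a double bond, while N2-O4 is drawn as a single bond on both sides. The nitrone `[CH2:5]=[N+:2]([O-:4])c1ccccc1` holds its three reacting atoms in a chain, C5, N2 and O4. C5 is a methylene end, joined by a double bond to N2. N2 bears the phenyl group and a formal positive charge. O4 is bonded to N2 alone and bears a formal negative charge. The alkyne `[CH:1]#[C:7]C` is propyne. Its two reacting atoms are the triple-bonded carbons: C1 is the terminal carbon with one hydrogen, and C7 is the inner carbon with the methyl group. The pairing as drawn joins the methylene end C5 to the hydrogen-bearing C1, and O4 to the methyl-bearing C7. At the saddle point the reacting atoms form a ring of five atoms. The product `C[C:7]1=[CH:1][CH2:5][N:2](c2ccccc2)[O:4]1` holds one new five-membered ring, made of O4, N2, C5, C1 and C7. In it C7 bears O4 and the methyl group, C1 bears C5 and its hydrogen, and C5 bears two hydrogens. N2 and O4 are neutral, with the phenyl group still on N2. On geometries from B3LYP-D3(BJ)/def2-SVP throughout: electronic energies in the gas phase, with barriers from the separated molecules. This step's barrier is 11.1 kcal/mol at B3LYP/def2-SVP and 5.3 kcal/mol at B3LYP-D3(BJ)/def2-SVP: it moves by -5.8 kcal/mol. In its class, 194 steps computed alike, the same change comes to -7.7 kcal/mol in the median and to between -9.1 kcal/mol and -6.1 kcal/mol in eight of ten: this step lies over the upper end of that span. For a next step of this class computed alike: add the class's median to the barrier at B3LYP/def2-SVP and allow for 1.6 kcal/mol: so near the sum came to the barrier at B3LYP-D3(BJ)/def2-SVP in eight of ten or more of these steps. Tried on this step: 3.4 kcal/mol expected, 5.3 kcal/mol found at B3LYP-D3(BJ)/def2-SVP: off by 1.9 kcal/mol, outside the allowance.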